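Today you have one starting molecule and two ways out of it, and the two ways touch different bonds. The molecule is `CC(C#N)=C(N)N`: a carbon-carbon double bond that carries a methyl group and a cyano group at one end and two amino groups at the other.

Look at path 2 with its labels, `C[C:5](=C(N)N)[C:6]#[N:8]>>C[C@:5]1(C(N)=[NH2+])[N:8]=[C-:6]1`. C5 is the alkene carbon that bears the cyano group, C6 is the cyano carbon and N8 is the cyano nitrogen. What happens? The C5-N8 bond forms, the drawn triple bond C6-N8 drops to a double bond, the alkene double bond at C5 drops to a single bond, and the bond from the other alkene carbon to one amino nitrogen rises to a double bond. The product `C[C@@]1(C(N)=[NH2+])[C-]=N1` holds a ring of three atoms, with a formal negative charge on the ring carbon and a formal positive charge on the amidinium group outside the ring. At the transition state the reacting atoms form a ring of three atoms.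

Now path 1, `C[C:5]([C:6]#N)=[C:4](N)[NH2:3]>>C[C:5]#[C:4]N.N#[C:6][NH2:3]`. Here the labels pick out C4, the carbon with the two amino groups, N3, one of those amino nitrogens, and again C5 and C6. The N3-C6 bond forms. C5-C6 breaks and C4-N3 breaks. The double bond C4-C5 rises to a triple bond. The molecule falls into two fragments, `CC#CN` and `N#CN`. The reacting atoms at this transition state form a ring of four atoms.

That leaves you with questions. How far has each changing bond come at its saddle point? Where along its path does each transition state lie? How high is each barrier?

Before any answer you need a yardstick for bonds: the bond orders are of Wiberg's kind, in the IAO basis, at B3LYP-D3(BJ)/def2-SVP.

Take path 2. There is one new bond to ask about, and C5-N8 has made 38% of its change in bond order at the transition state of path 2. As for the place of the saddle point, the transition state of path 2 is early.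

Turn to path 1, where three bonds form or break. For the new bond, N3-C6 has made 67% of its change in bond order at the transition state of path 1. For the two that go, C4-N3 has made 72% of its change in bond order, and C5-C6 has made 25% of its change in bond order. How do they stand against each other? At the transition state of path 1, C4-N3 and N3-C6 are about equally far along, and at the transition state of path 1, N3-C6 is further along than C5-C6. Across the three, the three forming and breaking bonds have made 55% of their change in bond order on average at the transition state of path 1. The same bookkeeping yields a synchronicity of 0.73 at the transition state of path 1, and the transition state of path 1 is central.

Now the energies, and you need the convention once: barriers are counted from the minimum at the reactant end of the path; unless something else is named they are given in electronic energy, in the gas phase, at ωB97M-V/def2-TZVP//B3LYP-D3(BJ)/def2-SVP.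

Where do the two paths end? In the calculation, the reaction energy in electronic energy between the minima at the two ends of the path at ωB97M-V/def2-TZVP//B3LYP-D3(BJ)/def2-SVP in the gas phase on path 1, 51.0 kcal/mol, is higher than that on path 2, 48.6 kcal/mol.

And the barriers, counted from the common starting molecule? Here is the comparison you have been waiting for: from path 1 to path 2 the barrier in electronic energy above the minimum at the reactant end of the path at ωB97M-V/def2-TZVP//B3LYP-D3(BJ)/def2-SVP in the gas phase goes down by 39.0 kcal/mol, from 97.6 kcal/mol to 58.6 kcal/mol.

You may also ask what the geometry's own level says for each saddle point. Path 2 has a barrier of 61.6 kcal/mol in electronic energy above the minimum at the reactant end of the path at B3LYP-D3(BJ)/def2-SVP in the gas phase on path 2. Path 1 has a barrier of 93.6 kcal/mol in electronic energy above the minimum at the reactant end of the path at B3LYP-D3(BJ)/def2-SVP in the gas phase on path 1.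

Which way does the fork point, then? On these computed barriers, path 2 is favoured over path 1, of the paths computed.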